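In `C[N:1](C)[C@@:7]1(COc2ccccc2)[N:3]=[N:6]1>>C[N:1](C)[C:7]COc1ccccc1.[N:3]#[N:6]` the bonds that have to break are C7-N3 and C7-N6, and the drawing marks no new bond to form. N3-N6 is drawn double in the ring and triple in the free dinitrogen. The reactant holds a three-membered ring. The ring carbon C7 also bears a dimethylamino group and a phenoxymethyl group, and it keeps both of them in the product `CN(C)[C]COc1ccccc1`, beside which `N#N` leaves. The step drawn here, read from left to right, is a loss of dinitrogen from a diazirine to a carbene.

A saddle point separates the two ends of this step, and its height can be quoted in several ways. How high is it? Which number belongs to which kind of energy? What do other levels give on the same geometries, and what does a continuum medium do to the height? The level is ωB97M-V/def2-TZVP//B3LYP-D3(BJ)/def2-SVP in the gas phase and the energies are given in electronic energy, unless something else is named; a barrier is counted from the reactant at its lowest located minimum. This step carries a barrier in electronic energy above the reactant at its lowest located minimum at ωB97M-V/def2-TZVP//B3LYP-D3(BJ)/def2-SVP in the gas phase that comes to 19.6 kcal/mol.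

The kinds of energy come next, starting from that bare electronic value. Zero-point energy is the vibrational energy that a molecule retains even in its lowest vibrational state. With that term, the step carries a barrier in electronic energy with zero-point energy above the reactant at its lowest located minimum at ωB97M-V/def2-TZVP//B3LYP-D3(BJ)/def2-SVP in the gas phase that comes to 17.8 kcal/mol. Enthalpy comes next, as a barrier in enthalpy above the reactant at its lowest located minimum at ωB97M-V/def2-TZVP//B3LYP-D3(BJ)/def2-SVP in the gas phase that comes to 18.1 kcal/mol. Free energy then enters with a barrier in free energy (harmonic, 1 atm) above the reactant at its lowest located minimum at ωB97M-V/def2-TZVP//B3LYP-D3(BJ)/def2-SVP in the gas phase that comes to 17.2 kcal/mol. A separate treatment of the low modes brings a barrier in free energy (low modes after Grimme, 1 atm) above the reactant at its lowest located minimum at ωB97M-V/def2-TZVP//B3LYP-D3(BJ)/def2-SVP in the gas phase that comes to 17.3 kcal/mol. The standard state is the remaining choice, with a barrier in free energy (harmonic, 1 M) above the reactant at its lowest located minimum at ωB97M-V/def2-TZVP//B3LYP-D3(BJ)/def2-SVP in the gas phase that comes to 17.2 kcal/mol and a barrier in free energy (low modes after Grimme, 1 M) above the reactant at its lowest located minimum at ωB97M-V/def2-TZVP//B3LYP-D3(BJ)/def2-SVP in the gas phase that comes to 17.3 kcal/mol. The ladder can also be read as shifts on the geometry's own level. There, going from electronic energy to electronic energy with zero-point energy at B3LYP-D3(BJ)/def2-SVP in the gas phase lowers the barrier, counted from the reactant at its lowest located minimum, by 1.8 kcal/mol. Next, going from electronic energy to enthalpy at B3LYP-D3(BJ)/def2-SVP in the gas phase lowers the barrier, counted from the reactant at its lowest located minimum, by 1.5 kcal/mol. Last, going from electronic energy to free energy (harmonic, 1 atm) at B3LYP-D3(BJ)/def2-SVP in the gas phase lowers the barrier, counted from the reactant at its lowest located minimum, by 2.4 kcal/mol.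

The level of theory is the next variable, on unchanged geometries. On the geometries optimised at B3LYP-D3(BJ)/def2-SVP, the saddle point's and those of the minima on both sides, the barrier in electronic energy above the reactant at its lowest located minimum in the gas phase comes to 16.3 kcal/mol at B3LYP-D3(BJ)/def2-SVP, 21.7 kcal/mol at M06-2X/def2-TZVP, 21.1 kcal/mol at PBE0-D3(BJ)/def2-SVP, 20.6 kcal/mol at ωB97X-D/6-311+G(d,p) and 19.6 kcal/mol at ωB97M-V/def2-TZVP. Each shift against the geometry's own level can be stated separately. First, in electronic energy in the gas phase, the change from B3LYP-D3(BJ)/def2-SVP to M06-2X/def2-TZVP//B3LYP-D3(BJ)/def2-SVP raises the barrier, counted from the reactant at its lowest located minimum, by 5.4 kcal/mol. Then, in electronic energy in the gas phase, the change from B3LYP-D3(BJ)/def2-SVP to PBE0-D3(BJ)/def2-SVP//B3LYP-D3(BJ)/def2-SVP raises the barrier, counted from the reactant at its lowest located minimum, by 4.8 kcal/mol. Likewise, in electronic energy in the gas phase, the change from B3LYP-D3(BJ)/def2-SVP to ωB97X-D/6-311+G(d,p)//B3LYP-D3(BJ)/def2-SVP raises the barrier, counted from the reactant at its lowest located minimum, by 4.3 kcal/mol.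

The medium comes last, again at the geometry's own level, with two continuum models for each of two solvents. Going from the gas phase to a conductor-like polarizable continuum model of toluene at B3LYP-D3(BJ)/def2-SVP, in electronic energy, moves the barrier, counted from the reactant at its lowest located minimum, by 0.5 kcal/mol, which counts as about the same. Going from the gas phase to the SMD (solvation model based on density) continuum model of toluene at B3LYP-D3(BJ)/def2-SVP, in electronic energy, lowers the barrier, counted from the reactant at its lowest located minimum, by 1.7 kcal/mol. In the second solvent, going from the gas phase to a conductor-like polarizable continuum model of acetonitrile at B3LYP-D3(BJ)/def2-SVP, in electronic energy, moves the barrier, counted from the reactant at its lowest located minimum, by 1.0 kcal/mol, which counts as about the same. Going from the gas phase to the SMD (solvation model based on density) continuum model of acetonitrile at B3LYP-D3(BJ)/def2-SVP, in electronic energy, lowers the barrier, counted from the reactant at its lowest located minimum, by 1.7 kcal/mol.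

Where does the step lead? The step shows a reaction energy in electronic energy between the minima at the two ends of the path at B3LYP-D3(BJ)/def2-SVP in the gas phase that comes to -21.3 kcal/mol. The path has a reaction energy in electronic energy between the minima at the two ends of the path at ωB97M-V/def2-TZVP//B3LYP-D3(BJ)/def2-SVP in the gas phase that comes to -25.1 kcal/mol.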